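Start with what the drawing of `N[C@@H:6]([CH:7]=O)[CH2:5]O` shows. C6 is the stereocentre: it carries an amino group, the aldehyde carbon C7 and the carbon C5. C5 in turn bears a hydroxyl group and the hydrogen H5. The products are `N/[CH:6]=[CH:5]/O` and `O=[CH2:7]`, and the whole change is `N[C@@H:6]([CH:7]=O)[CH2:5]O>>N/[CH:6]=[CH:5]/O.O=[CH2:7]`.

Which bonds have to change to get there? The aldehyde carbon must leave its neighbour: C6-C7 breaks. The hydrogen H5 must leave the carbon with the hydroxyl group: C5-H5 breaks. It ends up on the aldehyde carbon: C7-H5 forms. Between the two carbons that stay behind, C6-C5 rises to a double bond, with the amino group on one end and the hydroxyl group on the other. At the saddle point the reacting atoms H5, C5, C6 and C7 form a ring of four atoms.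

That much comes from the structures alone. How high is the barrier of such a step? Before any value can be read, its terms have to be known: energies are given in electronic energy at B3LYP-D3(BJ)/def2-SVP in the gas phase, unless something else is named, and a barrier is counted from the minimum at the reactant end of the path. The geometries of the saddle point and of the minima on both sides were optimised at B3LYP-D3(BJ)/def2-SVP, and every other level is a single point on them.

For the climb, the calculation finds a 64.0 kcal/mol barrier in electronic energy above the minimum at the reactant end of the path at B3LYP-D3(BJ)/def2-SVP in the gas phase. And where does the path end? The fragmentation has a reaction energy of 20.6 kcal/mol in electronic energy between the minima at the two ends of the path at B3LYP-D3(BJ)/def2-SVP in the gas phase.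

A sceptic now asks what a barrier at one level is worth. How much does the value move when the level changes? Take M06-2X/def2-TZVP next: in electronic energy in the gas phase, the change from B3LYP-D3(BJ)/def2-SVP to M06-2X/def2-TZVP//B3LYP-D3(BJ)/def2-SVP raises the barrier, counted from the minimum at the reactant end of the path, by 4.4 kcal/mol. The far end of the path then shows a reaction energy of 23.3 kcal/mol in electronic energy between the minima at the two ends of the path at M06-2X/def2-TZVP//B3LYP-D3(BJ)/def2-SVP in the gas phase.

What does the third level do with the same structures? Here in electronic energy in the gas phase, the change from B3LYP-D3(BJ)/def2-SVP to ωB97M-V/def2-TZVP//B3LYP-D3(BJ)/def2-SVP raises the barrier, counted from the minimum at the reactant end of the path, by 4.2 kcal/mol. For the products it yields a reaction energy of 24.4 kcal/mol in electronic energy between the minima at the two ends of the path at ωB97M-V/def2-TZVP//B3LYP-D3(BJ)/def2-SVP in the gas phase.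

To set the three barriers side by side: keeping the structures of the saddle point and of the minima on both sides as B3LYP-D3(BJ)/def2-SVP gave them, the barrier in electronic energy above the minimum at the reactant end of the path in the gas phase is 64.0 kcal/mol at B3LYP-D3(BJ)/def2-SVP, 68.4 kcal/mol at M06-2X/def2-TZVP and 68.2 kcal/mol at ωB97M-V/def2-TZVP.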